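Start with the ring as drawn, `CO[C:5]1=[CH:2][CH2:7][O:9][C:8](=O)[CH2:1]1`. It is a six-membered lactone. C5 carries a methoxy group and is double-bonded to C2. C2 is joined to the methylene C7, which hangs on the ring oxygen O9. O9 is bonded to the carbonyl carbon C8, and C8 is tied back to C5 through the methylene C1. For the ring to fall apart into `[CH2:7]=[CH:2][C:5](=[CH2:1])OC` and `O=[C:8]=[O:9]`, C1-C8 breaks and C7-O9 breaks. In the same step C1-C5 rises to a double bond, C2-C7 rises to a double bond, O9-C8 rises to a double bond, and C5-C2 drops to a single bond.

The forecaster pictured a single motion in which six electrons move around the ring. The forecaster reasoned that the methoxy group on C5 would feed electron density into the growing diene and ease the saddle point somewhat. It reasoned that the carbonyl already on C8 leaves the departing fragment partly made, so the extrusion should be easier than one that gives an ordinary alkene. The forecaster argued that two sigma bonds must stretch before the new pi bonds pay back, so the climb should still be costly. For the energy balance, the forecaster thought that stable carbon dioxide and a conjugated diene would only partly repay the two sigma bonds and the intact ester, so the step was expected to end somewhat above the lactone.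

A word on conventions before any energy: unless something else is named, an energy here is an electronic energy at ωB97M-V/def2-TZVP on geometries from B3LYP-D3(BJ)/def2-SVP in the gas phase, and a barrier is counted from the reactant at its lowest located minimum. For this saddle point the calculation gives a 37.7 kcal/mol barrier in electronic energy above the reactant at its lowest located minimum at ωB97M-V/def2-TZVP//B3LYP-D3(BJ)/def2-SVP in the gas phase. On the height of the climb, the blind forecast of 40.0 kcal/mol for the barrier in electronic energy above the reactant at its lowest located minimum at ωB97M-V/def2-TZVP//B3LYP-D3(BJ)/def2-SVP in the gas phase came out 2.3 kcal/mol too high. The two sides are separated by a reaction energy of 1.8 kcal/mol in electronic energy between the separate, relaxed molecules of the two sides at ωB97M-V/def2-TZVP//B3LYP-D3(BJ)/def2-SVP in the gas phase. The blind forecast of 6.0 kcal/mol for the reaction energy in electronic energy between the separate, relaxed molecules of the two sides at ωB97M-V/def2-TZVP//B3LYP-D3(BJ)/def2-SVP in the gas phase came out 4.2 kcal/mol too high.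

Now the same saddle point in other kinds of energy. Zero-point energy is the vibrational energy that a molecule keeps even in its lowest vibrational state. With it included one finds a 35.6 kcal/mol barrier in electronic energy with zero-point energy above the reactant at its lowest located minimum at ωB97M-V/def2-TZVP//B3LYP-D3(BJ)/def2-SVP in the gas phase. The thermal terms then lead to a 35.6 kcal/mol barrier in enthalpy above the reactant at its lowest located minimum at ωB97M-V/def2-TZVP//B3LYP-D3(BJ)/def2-SVP in the gas phase. Next in line is a 35.9 kcal/mol barrier in free energy (harmonic, 1 atm) above the reactant at its lowest located minimum at ωB97M-V/def2-TZVP//B3LYP-D3(BJ)/def2-SVP in the gas phase. As for the size of that step, going from electronic energy to free energy (harmonic, 1 atm) at B3LYP-D3(BJ)/def2-SVP in the gas phase lowers the barrier, counted from the reactant at its lowest located minimum, by 1.8 kcal/mol. The other treatment of the low modes and the other standard state yield a 35.8 kcal/mol barrier in free energy (low modes after Grimme, 1 M) above the reactant at its lowest located minimum at ωB97M-V/def2-TZVP//B3LYP-D3(BJ)/def2-SVP in the gas phase.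

Finally the method itself: with the saddle point and the minima on both sides kept as optimised at B3LYP-D3(BJ)/def2-SVP, the barrier in electronic energy above the reactant at its lowest located minimum in the gas phase comes to 33.4 kcal/mol at B3LYP-D3(BJ)/def2-SVP, 33.3 kcal/mol at B3LYP/6-31G(d), 41.6 kcal/mol at M06-2X/6-31G(d), 40.0 kcal/mol at ωB97X-D/def2-SVP and 37.7 kcal/mol at ωB97M-V/def2-TZVP. Against the level of the geometry, in electronic energy in the gas phase, the change from B3LYP-D3(BJ)/def2-SVP to B3LYP/6-31G(d)//B3LYP-D3(BJ)/def2-SVP moves the barrier, counted from the reactant at its lowest located minimum, by 0.1 kcal/mol, which counts as about the same. With the next functional, in electronic energy in the gas phase, the change from B3LYP-D3(BJ)/def2-SVP to M06-2X/6-31G(d)//B3LYP-D3(BJ)/def2-SVP raises the barrier, counted from the reactant at its lowest located minimum, by 8.2 kcal/mol. For the remaining one, in electronic energy in the gas phase, the change from B3LYP-D3(BJ)/def2-SVP to ωB97X-D/def2-SVP//B3LYP-D3(BJ)/def2-SVP raises the barrier, counted from the reactant at its lowest located minimum, by 6.6 kcal/mol.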